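Which bonds have to be made and broken in `[N-:6]=[N+:2]=[O:1].CC(C)(C)[CH:5]=[C:3](C)C>>CC(C)(C)[C@H:5]1[N:6]=[N:2][O:1][C:3]1(C)C`?

The step drawn here, read from left to right, is a 1,3-dipolar cycloaddition of nitrous oxide to an alkene.

Two bonds have to be made: O1-C3 and N6-C5. None has to be broken outright, but two double bonds of the starting materials change: O1-N2 drops to a single bond, and C3-C5 drops to a single bond.

Take the partners one at a time. Nitrous oxide, `[N-:6]=[N+:2]=[O:1]`, is a chain of three atoms with N2 in the middle. It is drawn with a formal positive charge on N2 and a formal negative charge on N6, and its two ends, O1 and N6, are the atoms that take up the new bonds. The alkene, `C[C:3](C)=[CH:5]C(C)(C)C`, carries two methyl groups on C3 and no hydrogen there. C5 holds one hydrogen and a carbon bearing three methyl groups.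

The product, `CC(C)(C)[C@H:5]1[N:6]=[N:2][O:1][C:3]1(C)C`, is a ring of five atoms, O1, N2, N6, C5 and C3, with no formal charges, and C5 is a stereocentre, drawn as one enantiomer.

As its zero a barrier has the separated molecules; the barriers told here are electronic energies, all at B3LYP-D3(BJ)/def2-SVP; the structures are the gas-phase ones throughout, and a solvent model is laid on them in single-point calculations.

In a conductor-like polarizable continuum model of acetonitrile this step's barrier is 21.8 kcal/mol; in the SMD (solvation model based on density) continuum model of acetonitrile it is 20.5 kcal/mol: a change of -1.3 kcal/mol.

Looking at all 284 counted steps of this class, the median of the shifts is -1.5 kcal/mol, and -1.9 kcal/mol to -1.2 kcal/mol is the span of eight in ten; this step belongs to those counted and lies within that span.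

If a further step of this class is in question, the class's rule gives that step's barrier in the SMD model of acetonitrile as the one in the conductor-like model of acetonitrile less 1.5 kcal/mol; the margin that goes with the estimate is 0.4 kcal/mol, the span's greatest distance from the median; that margin is on the change of model alone.

On the present step 21.8 kcal/mol less 1.5 kcal/mol comes out at 20.3 kcal/mol; computed in the SMD model of acetonitrile, the barrier is 20.5 kcal/mol, so that 0.2 kcal/mol lies between the two, inside the margin; with nothing taken off the gap would be 1.3 kcal/mol.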